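`C1CC1[C:6]([CH:1]=[CH2:9])=[O:4].C1C[CH:7]=[CH:8]1>>C1CC1[C:6]1=[CH:1][CH2:9][C@H:8]2CC[C@H:7]2[O:4]1`

`c1coc([C:6]([CH:1]=[CH2:9])=[O:4])c1.C1C[CH:7]=[CH:8]1>>c1coc([C:6]2=[CH:1][CH2:9][C@H:8]3CC[C@H:7]3[O:4]2)c1`

Taken from left to right as drawn, the one reaction is a hetero-Diels-Alder reaction of a heterodiene with an alkene and so is the other.

The cyclopropyl member and the 2-furyl member both have cyclobutene on the left-hand side, with its ring double bond C8-C7. Beside it stands a vinyl ketone, whose atoms O4, C6, C1 and C9 make up the heterodiene, with double bonds C6-O4 and C9-C1. The right-hand side of each reaction is one molecule: a six-membered ring of O4, C6, C1, C9, C8 and C7, fused to the four-membered ring through C8-C7. Two new bonds close this ring: C9-C8 forms and O4-C7 forms. C6-O4, C9-C1 and C8-C7 each drop to a single bond, and C1-C6 rises to a double bond. The one group that is changed is the substituent on C6: a three-membered carbon ring in the cyclopropyl member, and a five-membered ring holding one oxygen atom, joined through the carbon next to that oxygen, in the 2-furyl member. On both sides of each reaction this group stands directly on C6, an atom whose bonds to C1 and O4 change. C6 is an end of neither new bond.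

Only the medium changes; the reaction energies stay electronic and at B3LYP-D3(BJ)/def2-SVP; a reaction energy is, for both members, the difference between the separate, relaxed molecules of the two sides, left-hand side subtracted from right-hand side; in the solvent model no structure is relaxed again: reactants and products stand as optimised in the gas phase; lower means further towards the negative; at 1.0 kcal/mol or less apart, two reaction energies are too close to call.

Taken in the gas phase, the reaction energy is -34.6 kcal/mol in the cyclopropyl member's case and -35.8 kcal/mol in the 2-furyl member's: the 2-furyl member is lower in reaction energy by 1.2 kcal/mol.

For the reaction energy in a conductor-like polarizable continuum model of acetonitrile the calculation returns -31.7 kcal/mol for the cyclopropyl member and -33.3 kcal/mol for the 2-furyl member; the two differ by 1.6 kcal/mol, with the 2-furyl member the lower.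

Subtracting the cyclopropyl member's reaction energy from the 2-furyl member's gives the energy of a formal exchange: the 2-furyl member's reaction forwards, the cyclopropyl member's backwards.

The cyclopropyl member's reaction energy shifts by +2.9 kcal/mol between the gas phase and the conductor-like model of acetonitrile; the 2-furyl member's shifts by +2.5 kcal/mol; the difference reads -1.2 kcal/mol in the gas phase and -1.6 kcal/mol in the conductor-like model of acetonitrile and so changes by 0.4 kcal/mol.

For this class the count runs over 112 pairs, which draw on 141 reactions: a pair's difference changes by a median of 0.6 kcal/mol, against 2.4 kcal/mol for a reaction energy alone, both as sizes; in eight pairs out of ten the change is 1.3 kcal/mol or less; ranking is possible in the gas phase for 76 pairs: in the conductor-like model of acetonitrile the ranking comes out the same in 73, opposite in none, too close to call in 3; that count includes this pair.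

If a further pair from the class is to be judged, estimate the difference in the conductor-like model of acetonitrile by the one in the gas phase; eight times out of ten the two lie within 1.3 kcal/mol; in 73 of the 76 ranked pairs the lower member stays the same; one reaction energy alone shifts by 2.4 kcal/mol in the median, at least double the 0.6 kcal/mol of a difference; the accuracy of the continuum model is not what these counts test.

In this pair the difference changes by 0.4 kcal/mol, within the rule's 1.3 kcal/mol; and the 2-furyl member keeps the lower reaction energy from the gas phase to the conductor-like model of acetonitrile.

How often such an estimate holds was counted on some computed cases of the class; for further cases it may hold less often.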